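How high is the barrier to closing the new ring in this step?

The reaction as drawn is `c1c(c(N(C[CH:7]=[CH2:9])C(=O)c2cc(cc(c2O)Br)Cl)[c:8]c(C(=O)c2ccc(Cl)cc2)c1Cl)Cl>>Oc1c(cc(cc1Br)Cl)C(=O)N1c2[c:8]([CH2:9][CH:7]C1)c(C(c1ccc(Cl)cc1)=O)c(Cl)cc2Cl`.

What happens here is a closure of a six-membered ring by an aryl radical at an allyl group.

Which bonds have to change? In the reactant, C8 is the radical centre: an aryl carbon with an unpaired electron and no hydrogen. C9 is the terminal methylene carbon of the allyl double bond, and C7 is its inner carbon. The drawing has C9-C8 forming and no bond breaking. C9-C7 becomes single. In the product, the unpaired electron sits on C7.

Which groups surround the reacting atoms? C8 has two ring neighbours. One bears the amide nitrogen, and the other bears the carbonyl group of the chlorophenyl ketone. C7 carries the methylene group that links the allyl unit to that nitrogen. The nitrogen also holds an amide carbonyl group, attached to a ring with bromine, chlorine and a hydroxyl group. The new ring of the product has six members and shares an edge with the aryl ring.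

How long are the two reacting bonds in each structure? The allyl double bond comes with C9-C7 of length 1.32 Å at the path's start. The saddle point has a C9-C8 length of 2.38 Å in the transition state, alongside C9-C7 measuring 1.34 Å at the transition state. The closed ring has C9-C8 measuring 1.51 Å at the product end of the path, alongside C9-C7 measuring 1.49 Å at the path's end.

What remains is the energy. For that, counting starts at the path's first minimum, with gas-phase electronic energy. Behind the energies and structures stands the neural network potential OrbMol v2.

How high is the step, then? The calculation returns a barrier of 2.0 kcal/mol. The barrier belongs to a single initial conformer.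

And where does the step finish? The ring closure comes out with a reaction energy of -41.0 kcal/mol from the first minimum to the last. The potential imitates ωB97M-V in def2-TZVPD.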